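A: Start with `O=C([C@@H:6]([F:3])[CH2:2][SiH3:4])C(F)(F)F`. C6 bears F3 and the trifluoromethyl ketone, and C2, bonded to C6, bears the silyl group through Si4.

B: Where does that lead as drawn?

A: To this: `O=C(C(F)(F)F)[C@@H:6]([F:3])[CH2:2][SiH3:4]>>O=C(C(F)(F)F)[CH:6]=[CH2:2].[F:3][SiH3:4]`. Si4-F3 forms, Si4-C2 breaks and C6-F3 breaks. C2-C6 rises to a double bond.

B: What kind of step is that?

A: The step drawn here, read from left to right, is a four-centre beta-elimination of a 2-substituted ethylsilane.

B: What would one expect from the structures alone?

A: The forecaster reasoned that a carbon-fluorine bond is traded for a much stronger silicon-fluorine bond. It argued that this should more than pay for turning a silicon-carbon sigma bond into a weaker carbon-carbon pi bond. The new double bond should add some stabilisation through conjugation with the carbonyl. The forecaster expected the step to be clearly downhill, though not by an enormous margin.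

B: And the climb to the transition state?

A: The forecaster reasoned that fluorine should leave C6 with its electrons and that C6 should turn electron poor. It expected the trifluoromethyl ketone to resist positive charge at C6 and to raise the barrier. The beta-silyl group and the forming pi bond should offset this partly.

B: Then let us have the calculation.

A: Unless something else is named, an energy here is an electronic energy at ωB97M-V/def2-TZVP on geometries from B3LYP-D3(BJ)/def2-SVP in the gas phase, and a barrier is counted from the reactant at its lowest located minimum. In the transition state, the ketone's carbonyl group is s-cis to the forming C2-C6 double bond. The calculation finds a barrier of 35.3 kcal/mol in electronic energy above the reactant at its lowest located minimum at ωB97M-V/def2-TZVP//B3LYP-D3(BJ)/def2-SVP in the gas phase. As to that climb, the blind forecast of 28.0 kcal/mol for the barrier in electronic energy above the reactant at its lowest located minimum at ωB97M-V/def2-TZVP//B3LYP-D3(BJ)/def2-SVP in the gas phase lies 7.3 kcal/mol under the calculated value.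

B: What do other levels give on the same geometries?

A: Side by side, the barrier in electronic energy above the reactant at its lowest located minimum in the gas phase, always with the saddle point and the minima on both sides as optimised at B3LYP-D3(BJ)/def2-SVP, comes to 36.9 kcal/mol at B3LYP-D3(BJ)/def2-SVP, 41.2 kcal/mol at M06-2X/6-311+G(d,p), 39.0 kcal/mol at M06-2X/def2-TZVP, 41.2 kcal/mol at ωB97X-D/def2-SVP and 35.3 kcal/mol at ωB97M-V/def2-TZVP.

B: And measured against the level that supplied the geometries?

A: In electronic energy in the gas phase, the change from B3LYP-D3(BJ)/def2-SVP to M06-2X/6-311+G(d,p)//B3LYP-D3(BJ)/def2-SVP raises the barrier, counted from the reactant at its lowest located minimum, by 4.3 kcal/mol. Next, in electronic energy in the gas phase, the change from B3LYP-D3(BJ)/def2-SVP to M06-2X/def2-TZVP//B3LYP-D3(BJ)/def2-SVP raises the barrier, counted from the reactant at its lowest located minimum, by 2.1 kcal/mol. The third comparison is this: in electronic energy in the gas phase, the change from B3LYP-D3(BJ)/def2-SVP to ωB97X-D/def2-SVP//B3LYP-D3(BJ)/def2-SVP raises the barrier, counted from the reactant at its lowest located minimum, by 4.3 kcal/mol.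

B: What do the continuum models do?

A: Going from the gas phase to a conductor-like polarizable continuum model of acetonitrile at B3LYP-D3(BJ)/def2-SVP, in electronic energy, lowers the barrier, counted from the reactant at its lowest located minimum, by 1.2 kcal/mol. Beside it, going from the gas phase to the SMD (solvation model based on density) continuum model of acetonitrile at B3LYP-D3(BJ)/def2-SVP, in electronic energy, lowers the barrier, counted from the reactant at its lowest located minimum, by 1.3 kcal/mol.

B: And the other solvent?

A: Going from the gas phase to a conductor-like polarizable continuum model of toluene at B3LYP-D3(BJ)/def2-SVP, in electronic energy, moves the barrier, counted from the reactant at its lowest located minimum, by 0.6 kcal/mol, which counts as about the same. Beside that, going from the gas phase to the SMD (solvation model based on density) continuum model of toluene at B3LYP-D3(BJ)/def2-SVP, in electronic energy, moves the barrier, counted from the reactant at its lowest located minimum, by 0.5 kcal/mol, which counts as about the same.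

B: Where does the step end up?

A: The path carries a reaction energy in electronic energy between the minima at the two ends of the path at ωB97M-V/def2-TZVP//B3LYP-D3(BJ)/def2-SVP in the gas phase that comes to -21.1 kcal/mol. It also carries a reaction energy in electronic energy between the minima at the two ends of the path at B3LYP-D3(BJ)/def2-SVP in the gas phase that comes to -17.7 kcal/mol. The products give a reaction energy in electronic energy between the separate, relaxed molecules of the two sides at ωB97M-V/def2-TZVP//B3LYP-D3(BJ)/def2-SVP in the gas phase that comes to -18.3 kcal/mol. The blind forecast of -18.0 kcal/mol for the reaction energy in electronic energy between the separate, relaxed molecules of the two sides at ωB97M-V/def2-TZVP//B3LYP-D3(BJ)/def2-SVP in the gas phase lies 0.3 kcal/mol over the calculated value and counts as a hit.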